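The forecaster could see the structures, the bonds that change, the level, the medium and the question. It could see no number from the calculation. I begin in the same place, with the drawing.

Here is the step: `COC(=O)[C:8]1=[CH:6][C@H:7]2[C@@H](C(=O)C(F)(F)F)C[C@@H:1]1[O:3][C:5]2=O>>COC(=O)[C:8]1=[CH:1]C[C@H](C(=O)C(F)(F)F)[CH:7]=[CH:6]1.O=[C:5]=[O:3]`.

As drawn, from left to right, this step is a retro-Diels-Alder loss of carbon dioxide from the bicyclic adduct of a 2-pyrone and an alkene.

I read the left side atom by atom. C8 carries the ester group and is doubly bonded to C6. C6 is joined to C7. C7 bears the carbonyl carbon C5. C5 is joined to O3, and O3 to C1. C1 closes back onto C8. The carbon next to C7 bears the trifluoroacetyl group, and a methylene links that carbon to C1. So C5 and O3 form a bridge between C7 and C1.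

Now the right side. Two bonds break, C7-C5 and C1-O3. C5 and O3 leave as carbon dioxide, and O3-C5 rises to a double bond. C6-C8 drops to a single bond. C7-C6 rises to a double bond. C8-C1 rises to a double bond. The six-membered carbon ring stays, now with two double bonds. I commit to that as the full drawn change. It leaves open what the passage costs and what it looks like.

Now the forecast. The forecaster reasoned that the two bridging bonds would break together. It thought the extrusion would be a thermally allowed pericyclic event. The forecaster expected the birth of a very stable small molecule to help pay for the climb. It expected the ester group on C8 to lower the barrier a little through conjugation with the growing diene. The forecaster reasoned that C1-O3 would be the weaker of the two bonds, since oxygen would carry negative charge well. It expected C1-O3 to stretch somewhat further than C7-C5. Both bonds should look partly broken at the saddle point. The forecaster pictured a transition state midway between reactant and product. It concluded with a figure for the barrier and a figure for each length.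

I will take these one at a time, and I start with geometry. The calculation locates a saddle point with a single imaginary frequency of 539i cm-1. The carbon-carbon bond is my first question. The path opens with C7-C5 measuring 1.53 Å at the reactant end of the path. The optimised saddle point has C7-C5 measuring 1.84 Å at the transition state. The forecast of 2.15 Å for C7-C5 was 0.31 Å too long.

The carbon-oxygen bond comes next. Its starting point is C1-O3 measuring 1.45 Å at the reactant end of the path. The saddle point has C1-O3 measuring 2.14 Å at the transition state. On this bond, the forecast of 2.25 Å for C1-O3 was 0.11 Å too long, which counts as a hit.

Which bond carries the motion across the saddle point? Of the stretching of the two breaking bonds in the imaginary mode, C7-C5 makes up 67%.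

Lengths alone leave me short of a measure of progress, so I move to bond orders. Bond orders are Wiberg bond orders in the IAO basis and charges are IAO charges, at B3LYP-D3(BJ)/def2-SVP. The computed saddle point has C7-C5 with a bond order of 0.54 at the transition state and C1-O3 with a bond order of 0.28. Around the ring stand C7-C6 with a bond order of 1.30 and C8-C1 with a bond order of 1.36, alongside C6-C8 with a bond order of 1.39. The departing fragment has O3-C5 with a bond order of 1.53.

How far has each breaking bond come? C7-C5 stands at 41% of its change in bond order. C1-O3 stands at 69% of its change in bond order. C1-O3 is further along than C7-C5 at the transition state, and along the path C1-O3 changes before C7-C5. The path has a single stage. The two breaking bonds have made 55% of their change in bond order on average at the transition state. Concerning the position of the saddle point, the blind forecast that the transition state would be central holds: this is a central transition state.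

The energy remains, and it needs its convention. Unless something else is named, an energy here is an electronic energy at M06-2X/def2-TZVP on geometries from B3LYP-D3(BJ)/def2-SVP in the gas phase, and a barrier is counted from the reactant at its lowest located minimum. For the step as drawn, the calculation has a -4.2 kcal/mol reaction energy in electronic energy between the separate, relaxed molecules of the two sides at M06-2X/def2-TZVP//B3LYP-D3(BJ)/def2-SVP in the gas phase. For the climb it yields a barrier in electronic energy above the reactant at its lowest located minimum at M06-2X/def2-TZVP//B3LYP-D3(BJ)/def2-SVP in the gas phase that comes to 38.8 kcal/mol. The blind forecast of 29.0 kcal/mol for the barrier in electronic energy above the reactant at its lowest located minimum at M06-2X/def2-TZVP//B3LYP-D3(BJ)/def2-SVP in the gas phase was 9.8 kcal/mol too low.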